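Student: how does the hydroxy-substituted three-membered ring react with formaldehyde in a single step, and how high is the climb?

Let us start from what is drawn. The first partner is `CC1[N:8]([OH:6])[CH2:9]1`, a ring of three atoms made of the nitrogen N8, the methylene carbon C9 and a carbon that bears a methyl group. N8 carries the oxygen O6, and O6 carries the hydrogen H6. The methyl group sits on the ring carbon that takes no part, next to N8 and next to C9. The second partner is `[O:1]=[CH2:2]`, with nothing but hydrogens on C2. The product is `CC([N:8]=[O:6])[CH2:9][CH2:2][OH:1]`, an open chain with a nitroso group at one place and a hydroxyl group at its end. Comparing the two sides tells us what must happen. C2-C9 forms and O1-H6 forms. C9-N8 breaks and O6-H6 breaks. N8-O6 rises to a double bond, and C2-O1 drops to a single bond. The atoms O1, C2, C9, N8, O6 and H6 make up a ring of six atoms at the transition state.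

What would one expect from the structures alone? The forecaster reasoned that all the bond changes are coupled through this one cyclic array, so the path should run in one stage with no intermediate. The forecaster thought that the hydroxyl hydrogen would already lean toward the carbonyl oxygen in the complex. It reasoned that the shift of H6 would therefore advance first, and that the charge built up on the nitrogen-oxygen unit would then push the ring open and send C9 to C2. O6-H6 was thus expected to change before C2-C9. The forecaster argued that the ring bond should be stretched before the carbon-carbon bond could form, so it expected a transition state roughly midway. For the barrier, the forecaster weighed the opening of the small ring and the new oxygen-hydrogen bond against the cost of the carbon-nitrogen bond and the carbonyl double bond, and it expected a value typical of a cyclic group transfer.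

Now we follow the computed path. Two conventions first: barriers are counted from the complex of the two partners; unless something else is named they are given in electronic energy, in the gas phase, at B3LYP-D3(BJ)/def2-SVP. Also, bond orders are Wiberg bond orders in the IAO basis and charges are IAO charges.

Look at the reactant end, at the distance between the two carbons and at where H6 stands between its two oxygens: 1% into the stretch of the path in which the bonds change, the electronic energy at B3LYP-D3(BJ)/def2-SVP in the gas phase stands at 15.6 kcal/mol above the complex of the two partners; C2-C9 is 2.45 Å long (bond order 0.06), O1-H6 is 1.70 Å long (0.10), C9-N8 is 1.60 Å long (0.87), O6-H6 is 0.98 Å long (0.76).

Where along the way is the top? The transition state comes at 47% of the stretch of the path in which the bonds change. On that location, the blind forecast that the transition state would be central holds: judged by how far the bond changes have come, the transition state is central.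

Next, compare the two halves of the hydrogen transfer at the top: O6-H6 and O1-H6 are about equally far along at the transition state. The same question can be put for the new bonds, and at the transition state, O1-H6 and C2-C9 are about equally far along. Concerning the sequence, the blind forecast that O6-H6 would change before C2-C9 along the path stays open: the calculation does not settle it.

Then go to the product end and look at the same four bonds again: 97% into the stretch of the path in which the bonds change, the electronic energy at B3LYP-D3(BJ)/def2-SVP in the gas phase stands at 5.6 kcal/mol above the complex of the two partners; C2-C9 is 1.73 Å long (bond order 0.91), O1-H6 is 0.97 Å long (0.80), C9-N8 is 2.19 Å long (0.07), O6-H6 is 1.75 Å long (0.07). The blind forecast that the path would run in one stage holds: the path has a single stage.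

Finally the height. The saddle point stands for a barrier in electronic energy above the complex of the two partners at B3LYP-D3(BJ)/def2-SVP in the gas phase that comes to 35.9 kcal/mol. A single-point energy on the same geometry yields a barrier in electronic energy above the complex of the two partners at ωB97M-V/def2-TZVP//B3LYP-D3(BJ)/def2-SVP in the gas phase that comes to 42.1 kcal/mol. As for the height, the blind forecast of 27.0 kcal/mol for the barrier in electronic energy above the complex of the two partners at B3LYP-D3(BJ)/def2-SVP in the gas phase was 8.9 kcal/mol too low.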